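I begin with the drawing: `N#Cc1ccc([N:6]=[N+:5]=[N-:9])cc1.C[Se][CH:3]=[CH2:7]>>C[Se][C@H:3]1[N:9]=[N:5][N:6](c2ccc(C#N)cc2)[CH2:7]1`. N6 carries the aryl ring, and that ring holds a cyano group para to the azide. N5 is the central azide nitrogen, and N9 is the terminal one. C3 carries the selenium atom with its methyl group. C7 is a bare methylene end. N6-C7 forms and N9-C3 forms, so a ring of five atoms closes. C7-C3 drops to a single bond, and N6-N5 drops to a single bond. The step drawn here, read from left to right, is a 1,3-dipolar cycloaddition of an azide to an alkene.

How high is the climb to the saddle point? In which kind of energy do I quote it? From which zero do I count it? I fix a convention before I touch any number: unless something else is named, an energy here is an electronic energy at ωB97M-V/def2-TZVP on geometries from B3LYP-D3(BJ)/def2-SVP in the gas phase and a barrier is counted from the separated molecules. On that footing, the calculation gives a 20.8 kcal/mol barrier above the separated molecules, in electronic energy at ωB97M-V/def2-TZVP//B3LYP-D3(BJ)/def2-SVP in the gas phase.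

Now I walk through the kinds of energy, one at a time. Zero-point energy comes next, and with it I get a 21.7 kcal/mol barrier above the separated molecules, in electronic energy with zero-point energy at ωB97M-V/def2-TZVP//B3LYP-D3(BJ)/def2-SVP in the gas phase. I check the shift as well. At B3LYP-D3(BJ)/def2-SVP in the gas phase, electronic energy with zero-point energy in place of electronic energy moves the barrier, counted from the separated molecules, by 0.9 kcal/mol: the two values count as about the same.

Enthalpy is my next stop. The enthalpy of activation is the enthalpy of the transition state minus the enthalpy of the starting molecules. For this step I arrive at a 21.4 kcal/mol barrier above the separated molecules, in enthalpy at ωB97M-V/def2-TZVP//B3LYP-D3(BJ)/def2-SVP in the gas phase. At B3LYP-D3(BJ)/def2-SVP in the gas phase, enthalpy in place of electronic energy moves the barrier, counted from the separated molecules, by 0.6 kcal/mol: the two values count as about the same.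

Then I take free energy, in its harmonic form. I write down a 33.6 kcal/mol barrier above the separated molecules, in free energy (harmonic, 1 atm) at ωB97M-V/def2-TZVP//B3LYP-D3(BJ)/def2-SVP in the gas phase. At B3LYP-D3(BJ)/def2-SVP in the gas phase, free energy (harmonic, 1 atm) in place of electronic energy raises the barrier, counted from the separated molecules, by 12.8 kcal/mol.

The treatment of the low modes is my next change. Here I land on a 35.1 kcal/mol barrier above the separated molecules, in free energy (low modes after Grimme, 1 atm) at ωB97M-V/def2-TZVP//B3LYP-D3(BJ)/def2-SVP in the gas phase.

The standard state comes last. The harmonic treatment now stands at a 31.7 kcal/mol barrier above the separated molecules, in free energy (harmonic, 1 M) at ωB97M-V/def2-TZVP//B3LYP-D3(BJ)/def2-SVP in the gas phase. With the low modes treated after Grimme, I have a 33.2 kcal/mol barrier above the separated molecules, in free energy (low modes after Grimme, 1 M) at ωB97M-V/def2-TZVP//B3LYP-D3(BJ)/def2-SVP in the gas phase.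

So far I have counted from the separated molecules. Where else can the count start? The two molecules also form a complex at the reactant end of the path. From that minimum, I note a 25.2 kcal/mol barrier above the complex of the two partners, in electronic energy at ωB97M-V/def2-TZVP//B3LYP-D3(BJ)/def2-SVP in the gas phase. In free energy, that same start carries a 27.2 kcal/mol barrier above the complex of the two partners, in free energy (low modes after Grimme, 1 M) at ωB97M-V/def2-TZVP//B3LYP-D3(BJ)/def2-SVP in the gas phase.

How far apart do the two zeros lie? Counted from the complex of the two partners the barrier in electronic energy at B3LYP-D3(BJ)/def2-SVP in the gas phase is 6.5 kcal/mol higher than counted from the separated molecules. The depth of the complex is no sharp number here: in a double-zeta basis close partners borrow each other's basis functions, and that lowers both the complex and the transition state by a few kcal/mol against the separated molecules.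

Where does the step lead? The calculation has a reaction energy of -22.1 kcal/mol between the minima at the two ends of the path, in electronic energy at B3LYP-D3(BJ)/def2-SVP in the gas phase. I also find a reaction energy of -26.6 kcal/mol between the minima at the two ends of the path, in electronic energy at ωB97M-V/def2-TZVP//B3LYP-D3(BJ)/def2-SVP in the gas phase.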